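Begin at the reactant end of the path, before any bond has started to change. You have the whole step in front of you: `O=[N+]([O-])c1cccc(S[C:8]([O:7][CH2:4][CH:9]=[CH2:2])=[S:6])c1>>O=[N+]([O-])c1cccc(S[C:8](=[O:7])[S:6][CH2:2][CH:9]=[CH2:4])c1`. As drawn, from left to right, this step is a concerted [3,3] rearrangement of an O-allylic thiono compound to the S-allylic thiolo compound.

What stands at the left of the arrow? C8 is a carbon with three neighbours: S6, joined to it by a double bond; O7, joined by a single bond; and an unlabelled sulfur atom, also joined by a single bond. That unlabelled sulfur carries a benzene ring, and the ring bears a nitro group meta to the sulfur. O7 holds the allylic chain. In that chain C4 is the methylene carbon on O7, C9 bears one hydrogen, and C2 is the terminal methylene, with the double bond of the chain between C9 and C2.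

And at the right of the arrow? You find the same atoms, joined in a new way. C8 has its double bond to O7 and a single bond to S6, and the aryl sulfur is still in place on C8. S6 now holds the chain through C2, which has become the methylene carbon. The double bond of the chain stands between C9 and C4, and C4 is the terminal methylene.

Which bonds change? Walk round the atoms. S6-C2 forms. O7-C4 breaks. C8-O7 rises to a double bond, and S6-C8 drops to a single bond. C4-C9 rises to a double bond, and C9-C2 drops to a single bond.

What do the reacting atoms bear? C4 and C2 each carry two hydrogens in the drawn chain, and C9 carries one. C8 bears the aryl sulfur, the one group on these atoms beyond the chain itself, and the nitro group stands on the benzene ring of that group.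

What shape do these atoms take on the way? At the saddle point S6, C8, O7, C4, C9 and C2 form a ring of six atoms, and that ring lies roughly as in the boat form of cyclohexane.

Counted from the minimum at the reactant end of the path, the energies are electronic, at B3LYP-D3(BJ)/def2-SVP in the gas phase; how far a bond has come is measured by the share made of its change in Wiberg bond order from end to end of the path. 22.7 kcal/mol up to the saddle point, -13.3 kcal/mol from end to end of the path. The saddle point in numbers: S6-C2 2.69 Å (bond order 0.25) and O7-C4 1.91 Å (bond order 0.42). At the saddle point the two forming and breaking bonds have come 39% of their way on the mean; its class, 205 steps computed alike, has a median of 42%, with eight of ten from 40% to 44%: this step lies at the lower edge of that span, within a point of its end. These steps split at their median reaction energy, -11.7 kcal/mol: the more downhill half has its saddle points at a median of 41%, the other half at 43%: 2 points apart, the more downhill half the less far along, but step by step the tie is weak (a correlation of +0.47 between reaction energy and progress; under +0.50): in this class the two halves do not part clearly; this step is of the more downhill half. Its class beside two others computed alike, in the order of their median reaction energies; each gives that median and the median of how far the bonds have come at the saddle points: 179 steps of the kind an epoxidation of an alkene by a peracid (the Prilezhaev reaction): -53.6 kcal/mol, 27%; this step's own class, 205 steps: -11.7 kcal/mol, 42%; 106 steps of the kind a cheletropic loss of sulfur dioxide from a 2,7-dihydrothiepine 1,1-dioxide to a hexa-1,3,5-triene whose middle double bond is cis along the chain: +12.3 kcal/mol, 64%. In 0 of every 100 steps of this step's class the bond that stands in S6-C2's place is further along at the saddle point than the one in O7-C4's, in 77 the other way round; in 23 the two are level or no call can be made; in this step O7-C4 is the further along. On a next step of this step's class allow for 2 points to either side of the class's median: eight of ten or more of its steps lie within that. At the more reliable ωB97M-V/def2-TZVP the median reaction energy for the cheletropic loss of sulfur dioxide from a 2,7-dihydrothiepine 1,1-dioxide to a hexa-1,3,5-triene whose middle double bond is cis along the chain would be about +22 kcal/mol in place of +12.3 kcal/mol.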